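We begin with the ring of five atoms in which the bonds change, and we write the step out on the board: `CC(C)/[CH:7]=[S+:2]/[O-:6].COC[CH:5]=[CH2:4]>>COC[C@@H:5]1[O:6][S:2][C@H:7](C(C)C)[CH2:4]1`. As drawn, from left to right, this step is a 1,3-dipolar cycloaddition of a sulfine (a thiocarbonyl oxide) to an alkene. This sulfine has two forms, and this step starts from the one with the larger group on carbon across from the oxygen; its barrier and reaction energy count from that form alone.

Let us read the structures. In the sulfine, C7 carries the isopropyl group and a double bond to S2, and S2 carries O6, with a formal plus on sulfur and a formal minus on oxygen. In the alkene, C5 carries the methoxymethyl group and C4 is a methylene end. Two bonds form: C7-C4 and O6-C5. C7-S2 drops to a single bond, and C4-C5 drops to a single bond. The product is a five-membered ring with S2 and O6 next to each other, and its formal charges are gone. The saddle point between these two ends is the endo one, with methoxymethyl as the reference group.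

So the questions on the board are plain ones. How high is this saddle point above the two separated molecules? When somebody quotes the barrier of this one structure, which number do they mean? And how far apart do the numbers stand when we change the kind of energy, the level and the medium?

Unless something else is named, barriers are counted from the separated molecules and given in electronic energy, in the gas phase, at ωB97M-V/def2-TZVP//B3LYP-D3(BJ)/def2-SVP. On that convention the calculation gives a barrier of 18.8 kcal/mol at ωB97M-V/def2-TZVP//B3LYP-D3(BJ)/def2-SVP in the gas phase, in electronic energy, above the separated molecules.

Now we walk through the kinds of energy, one term at a time, starting from that bare electronic value. Zero-point energy is the energy that every vibration of a molecule retains even in its lowest state. With that term the saddle point stands at a barrier of 20.5 kcal/mol at ωB97M-V/def2-TZVP//B3LYP-D3(BJ)/def2-SVP in the gas phase, in electronic energy with zero-point energy, above the separated molecules. Enthalpy is the next kind, and there we have a barrier of 19.7 kcal/mol at ωB97M-V/def2-TZVP//B3LYP-D3(BJ)/def2-SVP in the gas phase, in enthalpy, above the separated molecules. Free energy comes next, with a barrier of 33.8 kcal/mol at ωB97M-V/def2-TZVP//B3LYP-D3(BJ)/def2-SVP in the gas phase, in free energy (harmonic, 1 atm), above the separated molecules. Treating the low modes after Grimme, we arrive at a barrier of 34.4 kcal/mol at ωB97M-V/def2-TZVP//B3LYP-D3(BJ)/def2-SVP in the gas phase, in free energy (low modes after Grimme, 1 atm), above the separated molecules. A change of standard state, with harmonic modes, brings a barrier of 31.9 kcal/mol at ωB97M-V/def2-TZVP//B3LYP-D3(BJ)/def2-SVP in the gas phase, in free energy (harmonic, 1 M), above the separated molecules. With the low modes after Grimme at that same standard state, the figure is a barrier of 32.5 kcal/mol at ωB97M-V/def2-TZVP//B3LYP-D3(BJ)/def2-SVP in the gas phase, in free energy (low modes after Grimme, 1 M), above the separated molecules.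

Now we hold the geometries still and change only the level. The barrier in electronic energy above the separated molecules in the gas phase, always with the saddle point and the minima on both sides as optimised at B3LYP-D3(BJ)/def2-SVP, comes to 7.5 kcal/mol at B3LYP-D3(BJ)/def2-SVP, 15.2 kcal/mol at PBE0-D3(BJ)/def2-TZVP, 21.1 kcal/mol at ωB97X-D/def2-TZVP and 18.8 kcal/mol at ωB97M-V/def2-TZVP. We also want the distance from the starting level, and going from B3LYP-D3(BJ)/def2-SVP to PBE0-D3(BJ)/def2-TZVP//B3LYP-D3(BJ)/def2-SVP, in electronic energy in the gas phase, raises the barrier, counted from the separated molecules, by 7.7 kcal/mol. Likewise, going from B3LYP-D3(BJ)/def2-SVP to ωB97X-D/def2-TZVP//B3LYP-D3(BJ)/def2-SVP, in electronic energy in the gas phase, raises the barrier, counted from the separated molecules, by 13.6 kcal/mol.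

Does a continuum around the molecules move the barrier? Going from the gas phase to a conductor-like polarizable continuum model of acetonitrile at B3LYP-D3(BJ)/def2-SVP, in electronic energy, raises the barrier, counted from the separated molecules, by 2.1 kcal/mol. With the other model of that solvent, going from the gas phase to the SMD (solvation model based on density) continuum model of acetonitrile at B3LYP-D3(BJ)/def2-SVP, in electronic energy, raises the barrier, counted from the separated molecules, by 2.1 kcal/mol. A second solvent comes next, and going from the gas phase to a conductor-like polarizable continuum model of toluene at B3LYP-D3(BJ)/def2-SVP, in electronic energy, raises the barrier, counted from the separated molecules, by 1.1 kcal/mol. With its other model, going from the gas phase to the SMD (solvation model based on density) continuum model of toluene at B3LYP-D3(BJ)/def2-SVP, in electronic energy, raises the barrier, counted from the separated molecules, by 1.5 kcal/mol.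

Where does the step lead? The step shows a -38.1 kcal/mol reaction energy at B3LYP-D3(BJ)/def2-SVP in the gas phase, in electronic energy, between the minima at the two ends of the path. The step also shows a -31.4 kcal/mol reaction energy at ωB97M-V/def2-TZVP//B3LYP-D3(BJ)/def2-SVP in the gas phase, in electronic energy, between the minima at the two ends of the path.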